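The diene `C/[CH:1]=[CH:8]/[CH:2]=[CH:4]/Cl` carries a methyl group on C1 and a chlorine on C4, its two terminal carbons. The partner `O=C/[CH:9]=[CH:7]/Cl` has an aldehyde group on C9 and a chlorine on C7. In `C/[CH:1]=[CH:8]/[CH:2]=[CH:4]/Cl.O=C/[CH:9]=[CH:7]/Cl>>C[C@H:1]1[CH:8]=[CH:2][C@@H:4](Cl)[C@@H:9](C=O)[C@@H:7]1Cl` the new bonds are C1-C7 and C4-C9, so a six-membered carbocycle closes. C1-C8, C2-C4 and C7-C9 each drop to a single bond, and C8-C2 rises to a double bond. The reacting atoms form a ring of six atoms at the transition state, which is endo with the diene s-cis.

The forecaster reasoned that the aldehyde group makes the alkene a reasonable acceptor. It reasoned that the methyl group on C1 helps as a mild donor, and that the chlorine on C4 would do nothing much for the rate. With a substituent at every bond-forming carbon, the barrier was expected to lie above that of an unsubstituted pair. For the reaction energy the forecaster argued that turning two pi bonds into two sigma bonds should release much energy. It thought that repulsion among the chlorines and the aldehyde group in the product would take some of that release away.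

The convention comes before any number: barriers are counted from the separated molecules; unless something else is named they are given in electronic energy, in the gas phase, at ωB97M-V/def2-TZVP//B3LYP-D3(BJ)/def2-SVP. For this saddle point the calculation finds a barrier of 17.0 kcal/mol in electronic energy above the separated molecules at ωB97M-V/def2-TZVP//B3LYP-D3(BJ)/def2-SVP in the gas phase. The blind forecast of 21.0 kcal/mol for the barrier in electronic energy above the separated molecules at ωB97M-V/def2-TZVP//B3LYP-D3(BJ)/def2-SVP in the gas phase came out 4.0 kcal/mol too high. Across the whole step the computed change is a -45.2 kcal/mol reaction energy in electronic energy between the separate, relaxed molecules of the two sides at ωB97M-V/def2-TZVP//B3LYP-D3(BJ)/def2-SVP in the gas phase. As to that quantity, the blind forecast of -32.0 kcal/mol for the reaction energy in electronic energy between the separate, relaxed molecules of the two sides at ωB97M-V/def2-TZVP//B3LYP-D3(BJ)/def2-SVP in the gas phase came out 13.2 kcal/mol too high.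

The same saddle point can be quoted in other kinds of energy. On the first correction, going from electronic energy to electronic energy with zero-point energy at B3LYP-D3(BJ)/def2-SVP in the gas phase raises the barrier, counted from the separated molecules, by 2.0 kcal/mol. Thermal terms then lead to a barrier of 18.0 kcal/mol in enthalpy above the separated molecules at ωB97M-V/def2-TZVP//B3LYP-D3(BJ)/def2-SVP in the gas phase. The harmonic treatment yields a barrier of 32.9 kcal/mol in free energy (harmonic, 1 atm) above the separated molecules at ωB97M-V/def2-TZVP//B3LYP-D3(BJ)/def2-SVP in the gas phase. A different handling of the soft vibrations gives a barrier of 33.3 kcal/mol in free energy (low modes after Grimme, 1 atm) above the separated molecules at ωB97M-V/def2-TZVP//B3LYP-D3(BJ)/def2-SVP in the gas phase. The standard state of a free energy for dissolved species is a fixed concentration of one mole per litre for every species, in place of a fixed gas pressure.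

The level of theory is the other variable, and with the saddle point and the minima on both sides kept as optimised at B3LYP-D3(BJ)/def2-SVP, the barrier in electronic energy above the separated molecules in the gas phase comes to 9.5 kcal/mol at B3LYP-D3(BJ)/def2-SVP, 16.5 kcal/mol at M06-2X/def2-TZVP, 7.9 kcal/mol at PBE0-D3(BJ)/def2-SVP, 16.8 kcal/mol at ωB97X-D/6-311+G(d,p) and 17.0 kcal/mol at ωB97M-V/def2-TZVP. Against the geometry's own level, in electronic energy in the gas phase, the change from B3LYP-D3(BJ)/def2-SVP to M06-2X/def2-TZVP//B3LYP-D3(BJ)/def2-SVP raises the barrier, counted from the separated molecules, by 6.9 kcal/mol. For the second functional in the small basis, in electronic energy in the gas phase, the change from B3LYP-D3(BJ)/def2-SVP to PBE0-D3(BJ)/def2-SVP//B3LYP-D3(BJ)/def2-SVP lowers the barrier, counted from the separated molecules, by 1.6 kcal/mol. For the remaining range-separated functional, in electronic energy in the gas phase, the change from B3LYP-D3(BJ)/def2-SVP to ωB97X-D/6-311+G(d,p)//B3LYP-D3(BJ)/def2-SVP raises the barrier, counted from the separated molecules, by 7.3 kcal/mol. With the soft-mode treatment and the concentration-based standard state, the step has a barrier of 31.4 kcal/mol in free energy (low modes after Grimme, 1 M) above the separated molecules at ωB97M-V/def2-TZVP//B3LYP-D3(BJ)/def2-SVP in the gas phase.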